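`C/[CH:8]=[N+:7](/C)[O-:1].O=C(C(F)(F)F)[C:4]1=[CH:3]CCC1`

On C8 of the nitrone `C/[CH:8]=[N+:7](/C)[O-:1]` sit a methyl group and one hydrogen; N7 carries a second methyl group, and O1 stands at the other end of the three-atom unit. In the ketone `O=C(C(F)(F)F)[C:4]1=[CH:3]CCC1` the trifluoroacetyl group sits on C4, and C3, the other end of the double bond in the five-membered ring, carries one hydrogen. The reaction as drawn is `C/[CH:8]=[N+:7](/C)[O-:1].O=C(C(F)(F)F)[C:4]1=[CH:3]CCC1>>C[C@H:8]1[N:7](C)[O:1][C@@:4]2(C(=O)C(F)(F)F)CCC[C@@H:3]12`. Two bonds form, C8-C3 and O1-C4, and C8-N7 and C3-C4 each drop to a single bond. As drawn, from left to right, this step is a 1,3-dipolar cycloaddition of a nitrone to an alkene. The group on the reacting carbon of the ring sits under the dipole's middle atom, and the ring that holds the reacting double bond points away from that atom.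

From the structures the forecaster reasoned that the trifluoroacetyl group on C4 would pull electron density out of the double bond and lower its vacant orbital. The nitrone should then act as the electron-rich partner, and the step should be well activated on electronic grounds. The forecaster judged that a fully substituted C4 would work against the approach. The s-cis arrangement should keep the carbonyl conjugated with the alkene at the transition state, which would keep the barrier in check. For the reaction energy, the forecaster reasoned that two pi bonds turning into two sigma bonds should release much energy; it thought that the quaternary C4 and the lost conjugation would take back part of that gain.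

Here the level is ωB97M-V/def2-TZVP//B3LYP-D3(BJ)/def2-SVP in the gas phase, energies are told in electronic energy and a barrier is measured from the separated molecules, save where something else is named. The calculation gives a barrier that comes to 12.0 kcal/mol in electronic energy above the separated molecules at ωB97M-V/def2-TZVP//B3LYP-D3(BJ)/def2-SVP in the gas phase. The blind forecast of 18.0 kcal/mol for the barrier in electronic energy above the separated molecules at ωB97M-V/def2-TZVP//B3LYP-D3(BJ)/def2-SVP in the gas phase was 6.0 kcal/mol too high.

The kind of energy comes first among the things to vary. The zero-point correction leads to a barrier that comes to 14.0 kcal/mol in electronic energy with zero-point energy above the separated molecules at ωB97M-V/def2-TZVP//B3LYP-D3(BJ)/def2-SVP in the gas phase. The next kind brings a barrier that comes to 13.1 kcal/mol in enthalpy above the separated molecules at ωB97M-V/def2-TZVP//B3LYP-D3(BJ)/def2-SVP in the gas phase. The quantity that enters the rate constant in transition state theory is the gap between the saddle point and the reactants at a chosen temperature and standard state, with thermal motion counted in. For this step the calculation has a barrier that comes to 28.2 kcal/mol in free energy (harmonic, 1 atm) above the separated molecules at ωB97M-V/def2-TZVP//B3LYP-D3(BJ)/def2-SVP in the gas phase. A separate treatment of the low modes yields a barrier that comes to 28.6 kcal/mol in free energy (low modes after Grimme, 1 atm) above the separated molecules at ωB97M-V/def2-TZVP//B3LYP-D3(BJ)/def2-SVP in the gas phase. With the standard state changed, the harmonic treatment stands at a barrier that comes to 26.3 kcal/mol in free energy (harmonic, 1 M) above the separated molecules at ωB97M-V/def2-TZVP//B3LYP-D3(BJ)/def2-SVP in the gas phase.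

The level of theory is the next thing to vary. On the geometries optimised at B3LYP-D3(BJ)/def2-SVP, the saddle point's and those of the minima on both sides, the barrier in electronic energy above the separated molecules in the gas phase comes to 3.7 kcal/mol at B3LYP-D3(BJ)/def2-SVP, 10.3 kcal/mol at M06-2X/6-311+G(d,p), 6.8 kcal/mol at M06-2X/6-31G(d), 10.7 kcal/mol at ωB97X-D/6-311+G(d,p) and 12.0 kcal/mol at ωB97M-V/def2-TZVP.

A continuum medium is the last thing to vary. To begin with, at B3LYP-D3(BJ)/def2-SVP, in electronic energy, the SMD (solvation model based on density) continuum model of toluene in place of the gas phase raises the barrier, counted from the separated molecules, by 2.6 kcal/mol. Next, at B3LYP-D3(BJ)/def2-SVP, in electronic energy, the SMD (solvation model based on density) continuum model of acetonitrile in place of the gas phase raises the barrier, counted from the separated molecules, by 2.8 kcal/mol.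

The step ends with a -20.2 kcal/mol reaction energy in electronic energy between the minima at the two ends of the path at ωB97M-V/def2-TZVP//B3LYP-D3(BJ)/def2-SVP in the gas phase. As for the energy of the whole step, the blind forecast of -30.0 kcal/mol for the reaction energy in electronic energy between the separate, relaxed molecules of the two sides at ωB97M-V/def2-TZVP//B3LYP-D3(BJ)/def2-SVP in the gas phase was 1.4 kcal/mol too low, which counts as a hit.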